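`Cc1ccc([C:8]2=[CH:6][CH:5]=[CH:4][C@@:1]2(C)[CH:3]=O)cc1>>Cc1ccc([C@:8]2([CH:3]=O)[CH:6]=[CH:5][CH:4]=[C:1]2C)cc1`

`C[C@@:1]1([CH:3]=O)[CH:4]=[CH:5][CH:6]=[C:8]1C1CCCC1>>C[C:1]1=[CH:4][CH:5]=[CH:6][C@:8]1(C1CCCC1)[CH:3]=O`

Each of the two reactions drawn here, read from left to right, is a [1,5]-sigmatropic shift of an acyl group around a cyclopentadiene ring.

In the 4-methylphenyl member and the cyclopentyl member alike, the reactant is built on a five-membered ring of carbon atoms. The ring runs from C1 through C4, C5 and C6 to C8, and C8 closes it back onto C1. In both reactants C1 is the saturated ring atom: it carries a methyl group and a formyl group, whose carbon is C3. The ring's double bonds lie between C4 and C5 and between C6 and C8, and C4, C5 and C6 each carry one hydrogen. In both members the C3-C8 bond forms and the C3-C1 bond breaks, which passes the formyl group from C1 to its ring neighbour C8. In the same step C1-C4 and C6-C5 rise to double bonds, while C8-C6 and C5-C4 drop to single bonds. The one group that is changed is the substituent on C8. In the 4-methylphenyl member it is a benzene ring joined to C8 through one ring carbon, with a methyl group on the carbon opposite that point of attachment; in the cyclopentyl member it is a saturated ring joined to C8 through one of its carbons. Either group sits directly on an atom that forms a new bond, and next to C1, the atom whose bond to C3 breaks. Each product is again a cyclopentadiene: C8 is now the saturated ring atom, carrying the formyl group and the varied group, and C1, with its methyl group, is a double-bonded ring carbon.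

The level B3LYP-D3(BJ)/def2-SVP and the gas phase hold for every barrier here; no structure is optimised anew for the other kind of energy: geometries and harmonic frequencies are those of B3LYP-D3(BJ)/def2-SVP; a gap is called only where it is larger than 1.0 kcal/mol; both members' barriers are counted from the reactant at its lowest located minimum; 298.15 K and 1 atm, ideal gas, are the conditions of the free energies. The barriers in electronic energy are 17.3 kcal/mol for the 4-methylphenyl member and 13.8 kcal/mol for the cyclopentyl member; between the two lies a gap of 3.5 kcal/mol, the cyclopentyl member being the lower. The 4-methylphenyl member's barrier stands at 15.9 kcal/mol and the cyclopentyl member's at 13.5 kcal/mol in free energy; the gap is 2.4 kcal/mol, and the lower barrier is the cyclopentyl member's. The 4-methylphenyl member's barrier moves by -1.4 kcal/mol from electronic energy to free energy, the cyclopentyl member's by -0.3 kcal/mol; the gap between the two, counted as the cyclopentyl member's barrier less the 4-methylphenyl member's, changes from -3.5 kcal/mol to -2.4 kcal/mol, by 1.1 kcal/mol. Among 155 counted pairs that 129 reactions of the class form, the sizes of the moves have these medians: 0.6 kcal/mol for a barrier, 0.5 kcal/mol for a gap; for eight of ten gaps the move is 1.0 kcal/mol or less; 65 of the pairs have a gap that is called in electronic energy: in free energy the order is kept in 55 of these, turned round in none and too close to call in 10; this pair is one of those counted. Where a further pair of the class comes in, the gap in free energy is usually found within 1.0 kcal/mol of the gap in electronic energy; against a gap's 0.5 kcal/mol, a barrier's own median move is 0.6 kcal/mol: more, but not twice as much; what is counted is how the change of the kind of energy carries through a pair, not the error of the harmonic treatment. The gap of this pair moves by 1.1 kcal/mol, which lies beyond the 1.0 kcal/mol of eight in ten; the pair's order holds: the cyclopentyl member has the lower barrier in electronic energy and in free energy.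

How often such an estimate holds was counted on some computed cases of the class; for further cases it may hold less often.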